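`CCO[C:4]1=[CH:5][C@@H:8](c2ccccc2)[S:9](=O)(=O)[CH2:6]1`

The bonds at issue are C8-S9, C6-S9, C8-C5, C4-C6 and C5-C4, and they belong to this reaction: `CCO[C:4]1=[CH:5][C@@H:8](c2ccccc2)[S:9](=O)(=O)[CH2:6]1>>CCO[C:4](/[CH:5]=[CH:8]\c1ccccc1)=[CH2:6].O=[S:9]=O`.

What does the reactant contain? It is a five-membered ring of four carbons and one sulfur. Going round it, C4 carries the ethoxy group and a double bond to C5. C5 carries one hydrogen and is joined to C8. C8 carries the phenyl group and one hydrogen, is joined to S9, and is the one stereocentre as drawn. S9 carries two doubly bonded oxygen atoms and is joined to C6. C6 is a methylene carbon joined to C4.

Which bonds are lost? S9 is bound into the ring by two bonds. C8-S9 breaks. C6-S9 breaks. Both belong to the same step, so two bonds break and none forms, and S9 leaves the ring with its two oxygen atoms as sulfur dioxide.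

What becomes of the four carbons? They remain linked as a chain running C6, C4, C5, C8. C8-C5 rises to a double bond. C4-C6 rises to a double bond. C5-C4 drops to a single bond. The product is an open-chain diene with a double bond at each end of that chain. The ethoxy group remains on C4 and the phenyl group on C8, C6 is the methylene end, and C8 is an alkene carbon and no stereocentre.

What does this step cost?

Energies are electronic, at B3LYP-D3(BJ)/def2-SVP; the barrier is counted from the minimum at the reactant end of the path; each number in a solvent rests on single points at the gas-phase geometries and is set against the gas phase; 0.5 kcal/mol or less counts as about the same. The calculation finds a barrier of 15.1 kcal/mol in the gas phase. S9 keeps both its oxygen atoms on each side of the arrow. With the conductor-like model, acetonitrile raises the barrier by 0.2 kcal/mol; toluene raises it by 0.2 kcal/mol: both count as about the same as in the gas phase. With SMD, acetonitrile raises the barrier by 0.4 kcal/mol; toluene raises it by 0.2 kcal/mol: both count as about the same as in the gas phase. Which of the two continuum models is used, the conductor-like one or SMD, moves the barrier by no more than 0.5 kcal/mol for either solvent.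

Charges are IAO charges. The labelled atoms are the ring atoms C4, C5, C8, C6 and S9 of the reactant as drawn: C8-S9 breaks, C6-S9 breaks, C8-C5 rises to a double bond, C4-C6 rises to a double bond, and C5-C4 drops to a single bond. Signs aside, the labelled atoms bear 0.54 e less charge at the transition state than at the reactant end of the path. Of every 100 steps computed alike whose labelled atoms bear over 0.10 e less charge, signs aside, at the transition state, acetonitrile in the conductor-like model lowers the barrier in 31, leaves it about the same in 35 and raises it in 34: this step is one of the 35 with about the same barrier; in SMD acetonitrile leaves this step's barrier about the same. B3LYP-D3(BJ)/def2-SVP puts this step's gas-phase barrier too low: on the same geometries ωB97M-V/def2-TZVP gives 30.6 kcal/mol.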